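Start with the groups in `COC(=O)[C:6]([C:7](C(=O)N(C)C)=[CH2:3])=[N+:4]=[N-:9]>>COC(=O)[C:6]1=[C:7](C(=O)N(C)C)[CH2:3][N:9]=[N:4]1`. The diazo carbon C6 carries a methyl ester group. Its neighbour C7 carries a dimethylamide group and is double-bonded to the methylene end C3. Beyond C6 comes the diazo unit: N4 is attached to C6 and N9 is the terminal nitrogen; as drawn, N4 has the formal plus charge and N9 the formal minus charge. The step drawn here, read from left to right, is a 1,5-electrocyclisation of a vinyldiazo compound to a 3H-pyrazole. Note to self on the atoms: C3, C7, C6, N4 and N9 make an open chain of five atoms, and its two ends are the atoms that meet. C3-N9 forms, and it is the one bond between two atoms with no link in the reactant. C3-C7 drops to a single bond. C7-C6 rises to a double bond, and C6-N4 drops to a single bond. The product has a new five-membered ring and no formal charges, and C3 is now a ring methylene bearing N9 and C7. Barriers from the reactant at its lowest located minimum, in electronic energy, in the gas phase, on geometries optimised at B3LYP-D3(BJ)/def2-SVP. This step's barrier is 26.0 kcal/mol at B3LYP-D3(BJ)/def2-SVP and 25.6 kcal/mol at B3LYP-D3(BJ)/def2-TZVP: it moves by -0.4 kcal/mol. The moves of 99 steps computed alike in its class have the median +0.1 kcal/mol; eight of ten are found in the span from -0.5 kcal/mol to +0.4 kcal/mol: this step lies inside that span. At +0.1 kcal/mol the class's median move adds little, so the allowance matters most; for a next step computed alike, put the B3LYP-D3(BJ)/def2-TZVP barrier at the B3LYP-D3(BJ)/def2-SVP barrier plus the class's median, allowance 0.6 kcal/mol: it held in eight of ten or more of these steps. Before anything is added, this step's two barriers stand 0.4 kcal/mol apart; the sum with the median is 26.1 kcal/mol, 0.5 kcal/mol the distance left: within the allowance; on this step the median added makes the miss larger, not smaller. This step is one of the 99 steps counted.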